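The forecaster had the drawn structures, the bonds that change, the level and the medium. It had no energy and no length from the calculation. The reaction as drawn is `C1C(CCCCC1)=C(C)[C:6](=O)[O-:9].c1(ccc(F)cc1)[CH2:5][Br:7]>>c1c([CH2:5][O:9][C:6](=O)C(=C2CCCCCC2)C)ccc(c1)F.[Br-:7]`.

The step is a halide displacement at carbon by a carboxylate.

The substrate carries its negative charge on O9 of the carboxylate group, and C6 is the carboxylate carbon. The fluorobenzyl bromide has its bromine on the methylene carbon C5. So O9-C5 forms and C5-Br7 breaks, which gives the ester and bromide.

The forecaster pictured O9 attacking the back of C5 and expelling bromide in a single step. The forecaster judged the carboxylate a strong nucleophile and bromide a good leaving group, and it expected a clearly exothermic step. It reasoned that the ring next to C5 could help by delocalising charge. It judged that the para fluorine, the alkene and the ring of the substrate should not change the picture much. The forecaster argued that a delocalised carboxylate should be less reactive than an alkoxide, and it guessed a figure for the barrier from these points. The forecaster reasoned that an exothermic step should have a somewhat early transition state, and it thought that an anionic nucleophile at a benzylic carbon should give a loose one. It expected C5-Br7 to be stretched and O9-C5 to be long at the transition state, and it guessed a figure for each.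

Both geometries and energies are those of OrbMol v2 (a neural network potential).

Barriers start from the partners' complex, in gas-phase electronic energy, unless said otherwise.

The step needs a barrier of 10.7 kcal/mol. The blind guess of 10.0 kcal/mol for the barrier ended up 0.7 kcal/mol too low. One starting conformer stands behind the barrier.

Next comes the transition state itself. GFN2-xTB supplied both the charges and the Wiberg bond orders. Between the two reactants, the substrate has given up charge at the saddle point, and the fluorobenzyl bromide has taken up charge at the saddle point. Within the carboxylate group the saddle point has C6-O9 with a bond order of 1.39 in the transition structure.

Now the bond that breaks. The computation returns C5-Br7 at 1.98 Å at the start of the path. The saddle point carries C5-Br7 with a bond order of 0.50 at the saddle point and C5-Br7 at 2.43 Å at the saddle point. The guess of 2.35 Å for C5-Br7 came out 0.08 Å too short.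

The remaining question is the new bond to oxygen. The ester product has O9-C5 measuring 1.44 Å in the path's last minimum. The saddle point carries O9-C5 with a bond order of 0.28 in the transition state and O9-C5 at 2.09 Å at the saddle. The guess of 2.05 Å for O9-C5 came out 0.04 Å too short. The potential was trained to match ωB97M-V in def2-TZVPD.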